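We begin at the reactant end of the path, with the whole molecule on the board: `Cc1ccc(-c2ccc[c:5]([N+:1]#[C-:3])c2)cc1>>Cc1ccc(-c2ccc[c:5]([C:3]#[N:1])c2)cc1`. The step drawn here, read from left to right, is a rearrangement of an isocyanide to a nitrile.

Let us read the left side slowly. Two benzene rings are joined by a single bond. One ring carries a methyl group para to that joint. The other ring carries the isocyano group at the meta position, and the ring carbon that holds this group is C5. C5 is bonded to N1, N1 is triply bonded to the terminal atom C3, and the drawing puts a formal plus on N1 and a formal minus on C3.

Now the right side. The same ring carbon C5 is bonded to C3, C3 is triply bonded to N1, and N1 is the terminal atom, with neither atom charged in the drawing. So the group has turned end for end on its ring carbon. Two bonds go on our list: C5-C3 forms and C5-N1 breaks. N1 and C3 stay joined on both sides of the arrow, and every other atom keeps its neighbours.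

That leaves us with some open questions. How high does the path go between its two ends? Where on the path does the transition state lie? Do C5-C3 and C5-N1 change together, or one after the other? And how do the two ends of the path stand against each other?

Two conventions come next. Unless something else is named, an energy here is an electronic energy at B3LYP-D3(BJ)/def2-SVP in the gas phase, and a barrier is counted from the minimum at the reactant end of the path. Bond orders are Wiberg bond orders in the IAO basis and charges are IAO charges.

Now we walk the path. The atoms to watch are C3 and N1, each with its distance to the ring carbon C5 and its bond order to that carbon. We take our first look near the start of the stretch. At 4% of the stretch of the path in which the bonds change the electronic energy at B3LYP-D3(BJ)/def2-SVP in the gas phase is 20.1 kcal/mol above the minimum at the reactant end of the path, with C5-C3 at 2.27 Å (bond order 0.06), C5-N1 at 1.43 Å (0.96).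

Next we go to the top of the climb. How high is it? The climb comes out as a barrier of 42.2 kcal/mol in electronic energy above the minimum at the reactant end of the path at B3LYP-D3(BJ)/def2-SVP in the gas phase. Right beside that we place a barrier of 37.1 kcal/mol in electronic energy above the minimum at the reactant end of the path at ωB97M-V/def2-TZVP//B3LYP-D3(BJ)/def2-SVP in the gas phase.

Where along the stretch does this saddle point sit? The transition state lies at 63% of the stretch of the path in which the bonds change. Judged by how far the bond changes have come, the transition state is late. What do the same two distances and bond orders look like at the saddle point? At 63% of the stretch of the path in which the bonds change the electronic energy at B3LYP-D3(BJ)/def2-SVP in the gas phase is 42.2 kcal/mol above the minimum at the reactant end of the path, with C5-C3 at 1.64 Å (bond order 0.68), C5-N1 at 1.79 Å (0.44).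

Now we return to the pair of bonds and ask where each one passes the middle of its own change. C5-C3 reaches half of its change at 54% of the stretch of the path in which the bonds change, and C5-N1 reaches half of its change at 57% of that stretch. For the overall form of the path, along the path the bonds change in one stage.

Beyond the saddle point we read the two distances and their bond orders once more, at the far edge of the stretch. At 98% of the stretch of the path in which the bonds change the electronic energy at B3LYP-D3(BJ)/def2-SVP in the gas phase is 22.1 kcal/mol above the minimum at the reactant end of the path, with C5-C3 at 1.49 Å (bond order 0.99), C5-N1 at 2.21 Å (0.05). The point at 98% of that stretch is not the path's end: its energy stands 41.3 kcal/mol above the minimum at the product end of the path. The step has a reaction energy of -19.2 kcal/mol in electronic energy between the minima at the two ends of the path at B3LYP-D3(BJ)/def2-SVP in the gas phase.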